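Nothing is granted here until a drawing or a computed number carries it. The first structure is `C/C=C(\N)C(C)=C=N`, written with labels as `C[C:8](/[C:9]([NH2:6])=[CH:3]/C)=[C:5]=N`. As drawn it is an open chain. C8 carries a methyl group, holds a double bond to C5 and a single bond to C9. C5 is in turn doubly bonded to a nitrogen that bears one hydrogen. C9 carries the amino group, whose nitrogen is N6, and is doubly bonded to C3, which bears a hydrogen and a methyl group. The four carbons stand in the row C3, C9, C8, C5, and the two outer ones, C3 and C5, are not bonded to each other.

Which of several like atoms carries a label into the next step is our convention, no finding; otherwise an atom keeps its label throughout. From the first structure to the last, by the labels: C3-C5 and C3-C8 are there at the end and were not at the start; C3-C9 was there at the start and is not at the end.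

Which structure stands between the two? How are these changes shared out over the steps? How high does each saddle point lie, and where does the last structure lie in energy?

What has to be known about the first step is which atoms become bonded. In step 1 C3-C5 forms. That gives `[H]/N=C1/C(C)=C(N)C1C`, with labels `[H]/N=[C:5]1/[C:8](C)=[C:9]([NH2:6])[CH:3]1C`. This molecule holds a four-membered ring. Its members are C5, C8, C9 and C3. Between the two drawings C3-C9 drops to a single bond, C9-C8 rises to a double bond and C5-C8 drops to a single bond. The nitrogen on C5 keeps its double bond and stands outside the ring, the amino group stays on C9, and each methyl group stays on its carbon.

How high is the saddle point between these two pictures? An energy says nothing until its terms are fixed.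

A barrier counts from the molecule before its step, optimised on its own; all energies are electronic energies, without zero-point or thermal corrections, at B3LYP-D3/TZVP in the gas phase. The RGD1 data set reports no path followed from any of these saddle points at a DFT level: it tied each to its reaction by a trained classifier; the energies, at B3LYP-D3/TZVP, are the set's; the bond orders and charges, at B3LYP-D3(BJ)/def2-SVP on its geometries, are ours. The data set lists step 1 in the opposite direction: there the side told here as the reactant is listed as the product, and the barrier told here is counted from the data set's own energies of the saddle point and of that side.

With the terms fixed, the calculation finds a barrier of 22.7 kcal/mol for step 1. Beside it stands a reaction energy of -6.3 kcal/mol for step 1.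

What does that saddle point look like? The reacting atoms form a ring of four atoms there. How far has the new bond come, and what has become of the three bonds around it? Such a question needs a measure: charges are IAO charges and bond orders are Wiberg bond orders in the IAO basis, at B3LYP-D3(BJ)/def2-SVP on the data set's geometries. The optimised saddle point has C3-C5 at 2.17 Å at the saddle point of step 1 and a bond order of 0.43 for C3-C5. For the other three bonds of that ring it shows a bond order of 1.28 for C3-C9, a bond order of 1.28 for C9-C8 and a bond order of 1.40 for C5-C8.

The text has arrived at the four-membered ring, and a sceptic asks what stands on either side of it. From the product of step 1 the way back is lower than the way on: 28.9 kcal/mol back over step 1's saddle point, 70.2 kcal/mol on over step 2's.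

What changes in the second step? In step 2 C3-C8 forms and C3-C9 breaks. The product is `[H]/N=C1\C(C)C1(C)[C-]=[NH2+]`, with labels `[H]/N=[C:5]1/[C:8](C)([C-:9]=[NH2+:6])[CH:3]1C`. The ring in this drawing has three members. They are C5, C8 and C3. C9 stands outside it, bonded to C8 and N6 alone, and is drawn with a negative formal charge; N6 is drawn with a positive one. Between the two drawings C9-N6 rises to a double bond and C9-C8 drops to a single bond. C8 has four carbon neighbours in the product: its methyl group, C5, C3 and C9. The nitrogen on C5 is drawn with its double bond, as in the reactant of this step.

What is the shape at the saddle point? Three of the four reacting atoms, C3, C8 and C9, form a ring there, and the bond from C9 to N6 lies outside it. How long are the two bonds at C3? The geometry has 2.00 Å for C3-C8 and 2.27 Å for C3-C9 at the saddle point of step 2. In bond orders this picture holds a bond order of 0.47 for C3-C8 and a bond order of 0.28 for C3-C9. Alongside come a bond order of 1.45 for C9-N6 and a bond order of 1.30 for C9-C8.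

And the height? The computed answer is a barrier of 70.2 kcal/mol for step 2. With it comes a reaction energy of 54.4 kcal/mol for step 2. Seen from the product there is a reverse barrier of 15.8 kcal/mol for step 2.

What may be said of the two steps laid end to end, and on whose authority?

Each step is an entry of its own in the data set; we have joined them: one entry's product is the next entry's reactant, and its energies in the two entries agree within 0.05 kcal/mol. Whether a molecule would take this road, the numbers do not say.

How is a height on this road made up? The product of step 1 lies 6.3 kcal/mol below the starting molecule; step 2's barrier is 70.2 kcal/mol; so its saddle point lies 63.9 kcal/mol above the starting molecule. Which point stands on top? The highest point of this chain is the saddle point of step 2, 63.9 kcal/mol above the starting molecule. Where does the last structure stand? This chain ends 48.1 kcal/mol above the starting molecule. One question is left, on how the two steps compare: step 2 has the largest barrier, 70.2 kcal/mol, which is also the largest rise to any later saddle point: judged by electronic energy, it is the slowest step of this chain.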